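Which bonds have to be made and broken in `C/[N:6]=[N+:9](\C)[N-:3]c1ccc(F)cc1.Cl[C:5]#[CH:2]>>C[N:6]1[N:9](C)[N:3](c2ccc(F)cc2)[CH:2]=[C:5]1Cl`? Read the two sides against each other, label by label. You find two new bonds: N6-C5 forms and N3-C2 forms, both in the same step. And what is broken? No bond breaks outright as drawn: every pair of atoms joined on the left is still joined on the right. What gives way is bond order: N6-N9 drops to a single bond, and C5-C2, a triple bond on the left, drops to a double bond.

Now look at the partners. In `C/[N:6]=[N+:9](\C)[N-:3]c1ccc(F)cc1` you have a chain of three nitrogens. N6 carries a methyl group and is double-bonded to N9. N9 carries the second methyl group and the formal positive charge. N3, at the other end of the chain, carries the formal negative charge and a phenyl ring with fluorine para to N3. In `[CH:2]#[C:5]Cl` you have a two-carbon alkyne: C5 carries the chlorine and C2 the hydrogen.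

Which end meets which? The labels tell you: N6 binds C5, the carbon with the chlorine, and N3 binds C2, the carbon with the hydrogen. The two ends of the nitrogen chain bind the two ends of the alkyne, so a ring closes.

What do you get? The product `C[N:6]1[C:5](Cl)=[CH:2][N:3](c2ccc(F)cc2)[N:9]1C` has a five-membered ring of N6, N9, N3, C2 and C5: three nitrogens in a row and two carbons joined by a double bond. The chlorine remains on C5, the hydrogen on C2, the methyl groups on N6 and N9, and the fluorinated phenyl ring on N3. Each ring nitrogen has three single bonds, and the product carries no formal charge.

Between the two sides stands the transition state, where the reacting atoms N6, N9, N3, C2 and C5 form a ring of five atoms. How high is that saddle point?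

Each number in a solvent rests on single points at the gas-phase geometries, in electronic energy at B3LYP-D3(BJ)/def2-SVP, and is set against the gas phase; the barrier is counted from the complex of the two partners; up to 0.5 kcal/mol counts as about the same. The calculation finds a barrier of 18.1 kcal/mol in the gas phase. With the conductor-like model, acetonitrile raises the barrier by 1.1 kcal/mol; toluene raises it by 0.6 kcal/mol. With SMD, acetonitrile leaves the barrier unchanged to the tenth of a kcal/mol; toluene lowers it by 0.6 kcal/mol: the first counts as about the same as in the gas phase. Between the conductor-like model and SMD the barrier differs most for toluene: by 1.2 kcal/mol, SMD's being the lower. By charge is meant the IAO charge. The labelled atoms are N6, N9 and N3 of the nitrogen chain and C5 and C2 of the alkyne; at them N6-C5 and N3-C2 form, N6-N9 drops to a single bond and C5-C2 drops to a double bond. Signs aside, the labelled atoms bear 0.25 e less charge at the transition state than at the reactant end of the path. Of every 100 steps computed alike whose labelled atoms bear over 0.10 e less charge, signs aside, at the transition state, acetonitrile in the conductor-like model lowers the barrier in 31, leaves it about the same in 35 and raises it in 34: this step is one of the 34 with the higher barrier; in SMD acetonitrile leaves this step's barrier about the same.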